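In `C[N:3]1[C:8](=O)[CH2:6][C@H:2]1c1c(F)c(F)c(F)c(F)c1F>>C[N:3]=[C:8]=O.Fc1c(F)c(F)c([CH:2]=[CH2:6])c(F)c1F`, the bonds that have to go are C6-C8 and C2-N3. C6-C2 rises to a double bond, and N3-C8 rises to a double bond. Each of those two pairs of atoms is already joined in the reactant. The reactant, as drawn, holds a four-membered ring. The methyl group stands on N3, the pentafluorophenyl group on C2, and C8 carries the carbonyl oxygen. The right side shows what becomes of them: C8 keeps its oxygen and stays joined to N3 in one product, while C2 keeps the pentafluorophenyl group and stays joined to C6 in the other.

As drawn, from left to right, this step is a [2+2] cycloreversion of a beta-lactam to an alkene and an isocyanate.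

A careful reader has several things to settle before trusting any figure for this step. How high is the saddle point between the two sides? Counted from what, and in which kind of energy? If the geometries stay as they are and only the level of theory changes, what happens to that height? What does a continuum medium do to it? And where does the step end in energy? The bare word barrier answers none of this, since one saddle point can be quoted as several numbers.

So the terms come first: what follows is electronic energy at ωB97M-V/def2-TZVP on geometries from B3LYP-D3(BJ)/def2-SVP in the gas phase wherever nothing else is named, with each barrier counted from the reactant at its lowest located minimum. On those terms the calculation places the saddle point at a barrier of 58.1 kcal/mol in electronic energy above the reactant at its lowest located minimum at ωB97M-V/def2-TZVP//B3LYP-D3(BJ)/def2-SVP in the gas phase.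

How much of that figure belongs to the choice of level? Keeping the structures of the saddle point and of the minima on both sides as B3LYP-D3(BJ)/def2-SVP gave them, the barrier in electronic energy above the reactant at its lowest located minimum in the gas phase is 52.1 kcal/mol at B3LYP-D3(BJ)/def2-SVP, 57.7 kcal/mol at M06-2X/6-311+G(d,p), 59.0 kcal/mol at PBE0-D3(BJ)/def2-SVP and 58.1 kcal/mol at ωB97M-V/def2-TZVP. Each of these can then be held against the level that supplied the geometries. In electronic energy in the gas phase, the change from B3LYP-D3(BJ)/def2-SVP to M06-2X/6-311+G(d,p)//B3LYP-D3(BJ)/def2-SVP raises the barrier, counted from the reactant at its lowest located minimum, by 5.6 kcal/mol. Likewise, in electronic energy in the gas phase, the change from B3LYP-D3(BJ)/def2-SVP to PBE0-D3(BJ)/def2-SVP//B3LYP-D3(BJ)/def2-SVP raises the barrier, counted from the reactant at its lowest located minimum, by 6.9 kcal/mol.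

The medium remains to be tested. Going from the gas phase to a conductor-like polarizable continuum model of acetonitrile at B3LYP-D3(BJ)/def2-SVP, in electronic energy, moves the barrier, counted from the reactant at its lowest located minimum, by 0.4 kcal/mol, which counts as about the same. A second model of that solvent is the obvious check, and going from the gas phase to the SMD (solvation model based on density) continuum model of acetonitrile at B3LYP-D3(BJ)/def2-SVP, in electronic energy, moves the barrier, counted from the reactant at its lowest located minimum, by 0.5 kcal/mol, which counts as about the same. A different solvent comes next: going from the gas phase to a conductor-like polarizable continuum model of toluene at B3LYP-D3(BJ)/def2-SVP, in electronic energy, moves the barrier, counted from the reactant at its lowest located minimum, by 0.2 kcal/mol, which counts as about the same. Its second model closes the test, and going from the gas phase to the SMD (solvation model based on density) continuum model of toluene at B3LYP-D3(BJ)/def2-SVP, in electronic energy, moves the barrier, counted from the reactant at its lowest located minimum, by 0.2 kcal/mol, which counts as about the same.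

Where, then, does the step lead?

The step has a 13.4 kcal/mol reaction energy in electronic energy between the minima at the two ends of the path at ωB97M-V/def2-TZVP//B3LYP-D3(BJ)/def2-SVP in the gas phase. The step shows a 9.8 kcal/mol reaction energy in electronic energy between the minima at the two ends of the path at B3LYP-D3(BJ)/def2-SVP in the gas phase.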